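`CC(=O)c1cccc([C:10]2=[CH:4][C:3](=[O:8])[C:5](=[O:6])[O:2]2)c1`

O2-C5 and C5-C3 have to be broken, and no two atoms that stand apart on the left have to be joined, in `CC(=O)c1cccc([C:10]2=[CH:4][C:3](=[O:8])[C:5](=[O:6])[O:2]2)c1>>CC(=O)c1cccc([C:10]([CH:4]=[C:3]=[O:8])=[O:2])c1.[C-:5]#[O+:6]`. The step drawn here, read from left to right, is a loss of carbon monoxide from a furan-2,3-dione to an alpha-oxoketene.

What is the molecule on the left? It is a five-membered ring of four carbons and one oxygen, with two adjacent carbonyl groups and one carbon-carbon double bond, and it carries an aryl substituent.

What do the atoms of the two breaking bonds do in that ring? O2 is the ring oxygen, and it is joined to C5. C5 bears O6 as the carbonyl of a cyclic ester, and it is also joined to C3. C3 bears O8 as a ketone carbonyl.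

What stands on the right? Two molecules stand there. The small one is carbon monoxide, built from C5 and O6. C5-O6 is drawn as a triple bond, with a formal negative charge on C5 and a formal positive charge on O6. The other is an open chain, an aryl ketone that ends in a ketene.

Which bonds of that chain differ from the ring as drawn? O2-C10 rises to a double bond, and O2 becomes the ketone oxygen. C3-C4 rises to a double bond, which makes C3 the central carbon of the ketene. C4-C10 drops to a single bond.

What sits at the reacting atoms? C10 carries the benzene ring, whose acetyl group stands meta to C10. C4 carries one hydrogen.

The two reaction energies told here are taken between the separate, relaxed molecules of the two sides, as the product side's energy less the reactant side's; in this class one molecule becomes two; a single level serves throughout, B3LYP-D3(BJ)/def2-SVP in the gas phase, for geometries and harmonic frequencies too. This step's reaction energy: 21.4 kcal/mol in electronic energy, 17.1 kcal/mol with zero-point energy; the correction is -4.3 kcal/mol.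

Zero-point energy is what vibrations hold even at absolute zero; two molecules made from one have fewer vibrations together than the one had. Across all classes, over 8,144 computed steps in which one molecule becomes two (none larger than 24 non-hydrogen atoms), the corrections have their median at -3.8 kcal/mol; -5.0 kcal/mol to -2.4 kcal/mol holds four in five; for any such step of a class not counted here: take 3.8 kcal/mol off its electronic reaction energy; margin 1.4 kcal/mol.

Among 350 counted steps of this class the median correction is -4.3 kcal/mol; -4.5 kcal/mol to -3.9 kcal/mol holds four in five; this step's own correction lies inside that range. The finer rule puts the reaction energy with zero-point energy of a further step of the class at its electronic reaction energy less 4.3 kcal/mol, margin 0.4 kcal/mol, that range's farthest reach from its median; the two margins come from how far the corrections scatter; the error of the level itself is in neither.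

The coarser rule, worked on this step, gives 17.6 kcal/mol where the calculation has 17.1 kcal/mol: 0.5 kcal/mol apart, inside the coarser rule's margin of 1.4 kcal/mol. The class's rule on this step: 21.4 kcal/mol less 4.3 kcal/mol gives 17.1 kcal/mol, which is the computed value to the tenth; here the class's rule comes nearer. B3LYP-D3(BJ)/def2-SVP puts this step's electronic reaction energy too high: on the same geometries ωB97M-V/def2-TZVP gives +13.5 kcal/mol.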